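Student: What has to happen to the bonds in `C[CH2:5][CH:3]=O>>C[CH:5]=[C:3]=O.[H][H]`, and where does this step stand among its like?

Tutor: One bond has to be made, H5-H3, and two have to be broken, C5-H5 and C3-H3. Its class: steps of two public data sets, computed anew, in which bonds between the same elements form, break and change their order in the same pattern.

Let us take the reactant slowly. `C[CH2:5][CH:3]=O` is propanal, an open chain of three carbons, and every species in the step is neutral as drawn. The unlabelled carbon at one end of the chain is a methyl group. It is joined to C5, a methylene carbon that carries two hydrogens, and H5 is the one of these that leaves. C5 is joined in turn to C3, the aldehyde carbon, which bears a double bond to oxygen and a single hydrogen, H3. H5 stands on C5 and H3 stands on C3, so the two hydrogens in play sit on neighbouring carbons.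

The reacting atoms are therefore C5, C3, H3 and H5. At the saddle point they form a ring of four atoms, taken in that order around the ring. The oxygen and the methyl group stand outside it.

One molecule goes in and two come out. One of the two is molecular hydrogen, made of H5 and H3. The other is `C[CH:5]=[C:3]=O`, methylketene, and what is new in it is at C5-C3, which rises to a double bond. C3 now bears two double bonds, one to C5 and one to oxygen, and C5 bears the methyl group and a single hydrogen.

On geometries from B3LYP-D3(BJ)/def2-SVP throughout: electronic energies in the gas phase, with barriers from the minimum at the reactant end of the path. -0.1 kcal/mol: by so much this step's barrier moves from B3LYP/def2-SVP, 78.9 kcal/mol, to B3LYP-D3(BJ)/def2-SVP, 78.8 kcal/mol. For that change the class's median is -0.6 kcal/mol over 89 steps computed alike; eight of ten lie between -1.2 kcal/mol and -0.2 kcal/mol; this step lies over the upper end of that span. In eight of ten or more of these steps the class's median, added to the barrier at B3LYP/def2-SVP, gave the barrier at B3LYP-D3(BJ)/def2-SVP to within 0.6 kcal/mol: on a next step of the class computed alike allow for that much. For this step too the sum came within the allowance: 78.3 kcal/mol, 0.5 kcal/mol from its barrier at B3LYP-D3(BJ)/def2-SVP; that allowance is the span's longer side: a step can lie beyond the nearer end of the span and within the allowance; with nothing added the two barriers lie 0.1 kcal/mol apart; this step is one of the 89 steps counted.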